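The first thought on seeing these structures goes to the ring that meets the methyl radical: `C(F)(c1c[c:9](C(N2Cc3c(C2)cccc3)=O)[cH:5][c:6](c1)N(C(CCl)=O)CCC(C)C)(F)F.[CH3:8]>>C(=O)(N1Cc2ccccc2C1)[C:9]1C=C(C(F)(F)F)C=[C:6]([C@@H:5]1[CH3:8])N(C(=O)CCl)CCC(C)C`. The drawing shows an addition of a small carbon radical to a ring carbon of a six-membered aromatic ring.

The forecaster pictured a cyclohexadienyl radical with the unpaired electron spread over C6, C9 and the ring carbon para to C5. It reasoned that the ring would give up its aromatic character. The forecaster expected this loss to make the step less favourable than addition to a simple alkene. It judged that an unactivated benzene ring was the right reference for the barrier.

The forecaster then weighed the substituents. It expected the carboxamide on C9 to delocalize the new radical into its carbonyl group. The trifluoromethyl group should offer slight stabilization, and the anilide nitrogen on C6 should add some more. Its lone pair was thought to be partly tied up by its own acyl group. The forecaster reasoned that the electron-poor ring should suit the mildly nucleophilic methyl radical.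

Against these effects, the groups flanking C5 should exact a cost. The forecaster judged that cost small for a small radical approaching from above the ring plane. It thought that dispersion attraction to the large substrate might help as well. The forecaster concluded that the barrier should sit slightly below that of benzene. It reasoned that an exothermic step should have an early transition state. The forming C5-C8 bond would then remain long.

Energies and structures were obtained with a neural network potential named OrbMol v2. In what follows, gas-phase electronic energy is meant, measured from the separated molecules.

The climb to the transition state comes out as a 5.0 kcal/mol barrier. The blind forecast of 7.5 kcal/mol for the barrier lay 2.5 kcal/mol too high. For the step as a whole, the calculation shows a -20.9 kcal/mol reaction energy, between the isolated, relaxed molecules of both sides. The path was followed from a single starting conformer.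

Now the geometry around C5. The two ring bonds there show C5-C9 of length 1.38 Å at the reactant end of the path and a C6-C5 distance of 1.39 Å at the reactant end of the path. The same two bonds then show a C5-C9 separation of 1.41 Å at the saddle point and a C6-C5 distance of 1.42 Å at the transition state. Next to these stand a C5-C9 distance of 1.51 Å at the product end and a C6-C5 distance of 1.50 Å at the product end of the path.

The bond to the methyl carbon has C5-C8 at 1.55 Å at the path's end. The computed saddle point shows C5-C8 of length 2.22 Å at the saddle point. The guess of 2.30 Å for C5-C8 was 0.08 Å too long. The potential was fitted to ωB97M-V with def2-TZVPD. To match DFT on steps of this kind, the energy of the separated reactants was raised by four tenths of a kcal/mol.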